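Two bonds have to break in `CC[C:7]1=[CH:1][CH2:3][O:9][S@:5](=O)[CH2:8]1>>CC[C:7]([CH:1]=[CH2:3])=[CH2:8].O=[S:5]=[O:9]`: C8-S5 and C3-O9. As drawn, from left to right, this step is a retro-hetero-Diels-Alder loss of sulfur dioxide from a sultine to a diene. The reactant is a six-membered ring made up of C7, C1, C3, O9, S5 and C8, with a double bond between C7 and C1. C7 carries an ethyl group and C1 one hydrogen, while C3 and C8 are methylene carbons. S5 is a stereocentre, bonded to O9, to C8 and to an exocyclic oxygen. The product side holds two separate molecules. One is an open-chain diene with C8 and C3 as its methylene ends; the other is sulfur dioxide, in which S5 carries O9 and the second oxygen. No new bond joins atoms that were apart in the reactant: C8-C7 rises to a double bond, C1-C3 rises to a double bond, O9-S5 rises to a double bond, and C7-C1 drops to a single bond. Reaction energies are differences between the separate, relaxed molecules of the two sides; the two levels differ in how the energy is computed, not in the structures: the geometries are those of B3LYP-D3(BJ)/def2-SVP; all energies are electronic energies in the gas phase. At M06-2X/def2-TZVP this step's reaction energy is 11.9 kcal/mol; at ωB97M-V/def2-TZVP it is 9.8 kcal/mol: the reaction energy shifts by -2.1 kcal/mol. Within the class, over 326 counted steps, the shift has a median of -2.0 kcal/mol, eight of ten from -2.5 kcal/mol to -1.1 kcal/mol; this step is among those counted and lies inside that span. With a further step of this class in hand, its reaction energy at M06-2X/def2-TZVP less 2.0 kcal/mol stands for the one at ωB97M-V/def2-TZVP; 0.9 kcal/mol is the margin (how far that span reaches from its median); the margin is on the shift between the two levels alone, not on how accurate either level is. Applied to this step, the rule turns 11.9 kcal/mol into 9.9 kcal/mol (less 2.0 kcal/mol); the calculation at ωB97M-V/def2-TZVP has 9.8 kcal/mol, 0.1 kcal/mol away, inside the margin.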